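`[Pd+:4]([c:3]1c2nc(c(n2ccc1)C(=O)N[C@H]1CN2CCC1CC2)C)(<-[OH:5][B-:6](O)([c:2]1sccc1)O)<-[P:1](c1ccccc1)(c1ccccc1)c1ccccc1`

Of the aryl groups in this step, a fused ring system with a nitrogen at its ring junction sits on palladium through C3, while a thiophene ring sits on boron through C2, the carbon beside sulfur. The step reads `[Pd+:4]([c:3]1c2nc(c(n2ccc1)C(=O)N[C@H]1CN2CCC1CC2)C)(<-[OH:5][B-:6](O)([c:2]1sccc1)O)<-[P:1](c1ccccc1)(c1ccccc1)c1ccccc1>>[Pd:4]([c:2]1cccs1)([c:3]1cccn2c(C(=O)N[C@@H]3C4CCN(CC4)C3)c(C)nc12)(<-[P:1](c1ccccc1)(c1ccccc1)c1ccccc1)<-[OH:5][B:6](O)O`. In kind, the step is a transmetalation from boron to palladium. The fused system stays on Pd4 throughout and keeps its own substituents: a methyl group on the five-membered ring and an amide whose nitrogen leads to a bridged cage amine. Both energies and geometries are those of OrbMol v2, a neural network potential. Besides C3, Pd4 holds O5, a hydroxyl oxygen that also sits on B6, and B6 holds two further hydroxyl groups beside C2. Pd4 carries triphenylphosphine through P1. The start drawing places a positive charge on Pd4 and a negative charge on B6. The end drawing shows both atoms uncharged, with Pd4 holding both aryl groups and P1, and with the boron fragment still attached through O5.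

The drawing leaves some questions open. What contact does C2 have with Pd4 at the start? C2 already touches Pd4 at the start, though the drawing shows no bond between the two. Which donor atoms lie across the metal from each other? Around Pd4, C2 faces P1 and O5 faces C3 at the top. How does the thiophene ring pass from one atom to the other? Pd4-C2 runs from 2.33 Å at the outset to 2.15 Å at the top and to 2.02 Å at the finish. C2-B6 runs from 1.66 Å at the outset to 1.94 Å at the top. The bond Pd4-C2 is completed, and C2-B6 is lost. What happens along the link through O5? B6-O5 runs from 1.57 Å at the outset to 1.49 Å at the top and to 1.40 Å at the finish. What becomes of the other bonds at the metal? Pd4-C3 keeps the value 1.97 Å from start to end. Pd4-P1 is 2.27 Å at the outset, 2.30 Å at the top and 2.39 Å at the finish. At the top the angle C3-Pd4-O5 comes to 165°; it is 166° at the outset and 158° at the finish. The potential imitates ωB97M-V in def2-TZVPD. What does the passage cost in energy? The zero is the starting minimum, with gas-phase electronic energy, if nothing else is said. The step requires a climb of 6.4 kcal/mol in electronic energy to the saddle point. The path was followed from one initial conformer. Thermal terms give 6.0 kcal/mol as the free energy of activation at 298 K (low modes treated after Grimme). The finish then faces a barrier of 16.6 kcal/mol in electronic energy for the way back. The step ends 10.2 kcal/mol below its start in electronic energy, and in free energy at 298 K the end lies at -10.9 kcal/mol against the start. The earlier and later steps of the cycle were not computed.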